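`C[C@:2]1(c2ccoc2)[CH2:7][C:1](=O)[O:8]1`

C2 in the step `C[C@:2]1(c2ccoc2)[CH2:7][C:1](=O)[O:8]1>>C[C:2](c1ccoc1)=[CH2:7].O=[C:1]=[O:8]` carries a methyl group and a furan ring, attached through a ring carbon that has no bond to the furan oxygen. The third neighbour of C2 is C7, a methylene carbon, and the fourth is O8, the ring oxygen, so C2 bears no hydrogen and is the one stereocentre drawn in the reactant. C7 joins C2 to C1. C1 is a carbonyl carbon: it holds an exocyclic oxygen by a double bond and is singly bonded to C7 and O8. C2, C7, C1 and O8 thus close a four-membered ring, a lactone with its ester group inside the ring. The drawing shows no formal charge on either side. The right-hand side holds two molecules, so the ring must come apart at two of its four bonds. The products show which two. In the alkene `[CH2:7]=[C:2](C)c1ccoc1`, C2 and C7 are still bonded; in `O=[C:1]=[O:8]`, C1 and O8 are still bonded. So C7-C1 breaks and C2-O8 breaks. Each ring atom parts from one ring neighbour and keeps the other. The two surviving ring bonds change as well: C7-C2 rises to a double bond, and O8-C1 rises to a double bond. C1 then holds both of its oxygens by double bonds, and the fragment leaves as carbon dioxide. C2 keeps its methyl group and its furan ring, and C7 keeps its two hydrogens and becomes the methylene end of the alkene. The furan ring stays intact on the way from left to right, and the whole change is confined to the four ring atoms of the lactone.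

Each number in a solvent rests on single points at the gas-phase geometries, in electronic energy at B3LYP-D3(BJ)/def2-SVP, and is set against the gas phase; the barrier is counted from the minimum at the reactant end of the path; up to 0.5 kcal/mol counts as about the same. The calculation finds a barrier of 28.5 kcal/mol in the gas phase for this cleavage of the ring. The conductor-like model lowers the barrier by 8.2 kcal/mol in acetonitrile and lowers it by 4.3 kcal/mol in toluene. SMD lowers the barrier by 7.3 kcal/mol in acetonitrile and lowers it by 3.5 kcal/mol in toluene. The two continuum models part most for acetonitrile: SMD gives a barrier 0.9 kcal/mol higher than the conductor-like model. Charges are IAO charges. The labelled atoms are the substituted ring carbon C2, the methylene carbon C7, the carbonyl carbon C1 and the ring oxygen O8, where C7-C1 and C2-O8 break and C7-C2 and O8-C1 rise to double bonds. At the transition state the labelled atoms bear 0.21 e more charge, signs aside, than at the reactant end of the path. In every 100 steps computed alike whose labelled atoms bear over 0.10 e more charge, signs aside, at the transition state, acetonitrile in the conductor-like model lowers the barrier in 64, raises it in 15 and leaves it about the same in 21: this step belongs to the 64 with the lower barrier; in SMD acetonitrile lowers this step's barrier.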